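Student: What happens in this step, and what do I allow for when I meet the barrier of the next one of its kind?

Tutor: Take the drawing first, and read off the groups at the reacting atoms: `CC(C)[C:4]1([NH2:2])C[CH2:1]1.[NH:3]=[CH2:9]>>[H]/[N:2]=[C:4](/C[CH2:1][CH2:9][NH2:3])C(C)C`. The steps of its class are taken from two public data sets and computed anew: those in which the same pattern of bonds between the same elements forms, breaks and changes in order. The left-hand molecule is a cyclopropane, and its three ring atoms are C4, C1 and one unlabelled methylene carbon. C4 is the substituted ring carbon. Beyond its two ring neighbours it carries an isopropyl group and an amino group, whose nitrogen is N2, and H2 is one of the two hydrogens on N2. C1 is a ring methylene that carries two hydrogens and no other group. The second molecule is methanimine, with a double bond between C9 and N3. C9 is a methylene end, and N3 carries one hydrogen. Both molecules are neutral as drawn.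

Now the bonds. Two bonds break: C1-C4, a bond of the ring, and N2-H2. Two bonds form: C9-C1, which joins the methylene end of the imine to the ring methylene, and N3-H2, which places the hydrogen from N2 on the other nitrogen. C4-N2 rises to a double bond, and C9-N3 drops to a single bond. All six changes belong to one step, and at the saddle point the reacting atoms C1, C4, N2, H2, N3 and C9 form a ring of six atoms.

The product is an open chain. C4 is now an imine carbon bearing the isopropyl group, N2 with its one hydrogen, and a carbon chain that runs through the unlabelled methylene, C1 and C9 to N3, now an amino end with two hydrogens.

Electronic energies in the gas phase, barriers from the separated molecules; both levels on geometries from B3LYP-D3(BJ)/def2-SVP. 43.3 kcal/mol at B3LYP/def2-SVP, 37.6 kcal/mol at B3LYP-D3(BJ)/def2-SVP: this step's barrier moves by -5.7 kcal/mol between the two. In its class, 88 steps computed alike, the same change comes to -7.2 kcal/mol in the median and to between -8.4 kcal/mol and -5.7 kcal/mol in eight of ten: this step lies at the upper edge of that span. What to allow for on a next step of this class computed alike: 1.5 kcal/mol around the barrier at B3LYP/def2-SVP with the class's median added, as in eight of ten or more of these steps. For this step too the sum came within the allowance: 36.1 kcal/mol, 1.5 kcal/mol from its barrier at B3LYP-D3(BJ)/def2-SVP; without the median added the miss is 5.7 kcal/mol; this step is itself among the 88 steps counted.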